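One bond has to be made in `COC(OC)/[C:6]([CH:1]=[CH2:5])=[CH:4]/[C:7](C)=[C:9]=O>>COC(OC)[C:6]1=[CH:1][CH2:5][C:9](=O)[C:7](C)=[CH:4]1`, C9-C5, and none has to be broken. As drawn, from left to right, this step is a six-electron ring closure of a dienylketene to a cyclohexa-2,4-dienone. The reactant is an open chain with a ketene at one end and a vinyl group at the other. At the ketene end, C9 bears the oxygen and is doubly bonded to C7, which carries a methyl group and is singly bonded to C4. C4 bears one hydrogen and is doubly bonded to C6, and C6 carries a dimethoxymethyl group, a single carbon with two methoxy groups and one hydrogen. The vinyl group on C6 consists of C1, with one hydrogen, and C5, a methylene end. The two atoms that meet are C5, with its two hydrogens, and C9, which has none. In the same step, C1-C5 drops to a single bond, C6-C1 rises to a double bond, C4-C6 drops to a single bond, C7-C4 rises to a double bond and C9-C7 drops to a single bond. The new ring holds six carbons, C5, C9, C7, C4, C6 and C1, and in it C9 is a ketone carbon bonded to C5 and C7, while C5 is a ring methylene. On geometries from B3LYP-D3(BJ)/def2-SVP throughout: electronic energies in the gas phase, with barriers from the reactant at its lowest located minimum. This step's barrier reads 8.5 kcal/mol at B3LYP/def2-SVP and 6.9 kcal/mol at B3LYP-D3(BJ)/def2-SVP, a move by -1.6 kcal/mol. For that change the class's median is -2.0 kcal/mol over 115 steps computed alike; eight of ten lie between -3.6 kcal/mol and -1.0 kcal/mol; this step lies inside that span. Add the class's median to a barrier at B3LYP/def2-SVP: in eight of ten or more of these steps the sum lay within 1.6 kcal/mol of the barrier at B3LYP-D3(BJ)/def2-SVP; on a next step of the class allow for as much. With nothing added this step's barriers at B3LYP/def2-SVP and at B3LYP-D3(BJ)/def2-SVP lie 1.6 kcal/mol apart; with the median added the sum reads 6.5 kcal/mol and misses by 0.4 kcal/mol: within the allowance. This step is one of the 115 steps counted.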